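Start with what hangs on the reacting atoms in the drawing: `CC[C:3]1=[CH:2][CH:8]=[CH:6]C1.N#C[C:5]#[CH:7]>>CC[C@@:3]12C[C@@H:6]([CH:8]=[CH:2]1)[C:5](C#N)=[CH:7]2`. As drawn, from left to right, this step is a Diels-Alder reaction with an alkyne as the dienophile.

The diene, `CC[C:3]1=[CH:2][CH:8]=[CH:6]C1`, is a five-membered carbon ring holding two double bonds, C3-C2 and C8-C6, linked through the single bond C2-C8. Its two ends are unlike. C3 carries an ethyl group, C6 carries one hydrogen, and the ring's one methylene carbon, which bears no label, links C3 to C6. C2 and C8, the inner pair, carry one hydrogen each. The alkyne, `[CH:7]#[C:5]C#N`, has two unlike ends as well: C7 carries one hydrogen and C5 carries the cyano group.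

Two bonds form. C3-C7 joins the ethyl-bearing end of the diene to the hydrogen-bearing end of the alkyne, and C6-C5 joins the other end of the diene to the cyano-bearing alkyne carbon. Within the old diene, C3-C2 and C8-C6 each drop to a single bond, and C2-C8 rises to a double bond. C7-C5 drops from a triple bond to a double bond.

The product is a bridged bicycle. A new six-membered ring runs through C3, C2, C8, C6, C5 and C7, and the methylene carbon spans it as a bridge between C3 and C6. C3 is now a bridgehead bearing the ethyl group, C6 is a bridgehead bearing its hydrogen, and C7 stands between C3 and the cyano-bearing C5.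

Counted from the separated molecules: electronic energies, gas phase, geometries from B3LYP-D3(BJ)/def2-SVP throughout. -8.0 kcal/mol: by so much this step's barrier moves from B3LYP/def2-SVP, 18.1 kcal/mol, to B3LYP-D3(BJ)/def2-SVP, 10.1 kcal/mol. Among the 78 steps of its class computed alike the median move is -8.5 kcal/mol; between -9.8 kcal/mol and -7.3 kcal/mol lie eight of ten: this step lies inside that span. What to allow for on a next step of this class computed alike: 1.3 kcal/mol around the barrier at B3LYP/def2-SVP with the class's median added, as in eight of ten or more of these steps. For this step the sum is 9.6 kcal/mol and the barrier at B3LYP-D3(BJ)/def2-SVP 10.1 kcal/mol: 0.5 kcal/mol apart, within the allowance.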